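`[CoH:3]<-1(<-[CH2:5]=[CH:4]1c1cn([C@@H]2C([C@@](C)([C@H]([C@H]2O)O)CO)=C)c2c1c(N)ncn2)(<-[C-]#[O+])(<-[P:2](C)(c1ccccc1)C)<-[C-:1]#[O+]`

Next to cobalt Co3 sit the hydride H3 and a vinyl group, C4 and C5, held side-on; C4 carries a pyrrole ring fused to an amino-substituted pyrimidine, and the pyrrole nitrogen carries a cyclopentane ring with hydroxyl groups, a methylene group, and a carbon bearing both methyl and hydroxymethyl groups. The step reads `[CoH:3]<-1(<-[CH2:5]=[CH:4]1c1cn([C@@H]2C([C@@](C)([C@H]([C@H]2O)O)CO)=C)c2c1c(N)ncn2)(<-[C-]#[O+])(<-[P:2](C)(c1ccccc1)C)<-[C-:1]#[O+]>>[Co:3](<-[C-]#[O+])([C@@H:4](c1c2c(n(c1)[C@@H]1C(=C)[C@@](CO)(C)[C@H]([C@H]1O)O)ncnc2N)[CH3:5])(<-[P:2](c1ccccc1)(C)C)<-[C-:1]#[O+]`. In the starting complex Co3 holds dimethylphenylphosphine and two carbon monoxide ligands. The step is a hydride shift from cobalt to the end carbon of a bound alkene. C5-H3 forms while Co3-H3 and Co3-C5 turn into an agostic contact. The named atoms to watch are H3, C5, C4 and Co3. In the drawing of the product, C4 becomes a stereocentre carrying cobalt, the fused ring system, a hydrogen and C5, which now appears as a methyl group. The origin of the energies and coordinates is a neural network potential named OrbMol v2; OrbMol v2 was fitted to ωB97M-V/def2-TZVPD, and a small network trained at this level on like steps corrected geometries and energies alike.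

The drawing leaves several matters open. How does the alkene lie against the metal and its hydrogen? The alkene starts lined up with the bond from Co3 to H3. Where does the phosphorus stand, and does it keep its place? At the start P2 stands opposite H3 on Co3, and at the end it still stands opposite H3. How many arrangements of the ligands enter the account? One arrangement of the ligands was computed. Which spin state applies? The complex was computed as a singlet throughout. Does the hydrogen part from the metal altogether? The drawing leaves it out, but at the end H3 and C5 are still held by Co3, an agostic contact. Does the methylene group on the cyclopentane ring compete for the metal? No other reactive group of the molecule was tried.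

The lengths now give the shape at the three points, beginning with the bond that forms. C5-H3 is 1.68 Å in the transition state and 1.23 Å at the end. The contacts that H3 and C5 keep with the metal come next. At the saddle point Co3-H3 stands at 1.48 Å; it is 1.47 Å at the start and 1.62 Å at the end. At the start Co3-C5 is 2.20 Å, at the saddle point 2.12 Å, at the end 2.13 Å. At the saddle point the angle C4-Co3-H3 comes to 91°. The carbon pair and its link to cobalt follow. At the transition state Co3-C4 is 2.11 Å, at the end 2.00 Å, and C4-C5 goes from 1.36 Å at the start to 1.40 Å at the saddle and to 1.47 Å at the end. The ligands that stay on the metal complete the picture. Co3-P2 moves from 2.20 Å at the start to 2.18 Å in the transition state and to 2.14 Å at the end, and Co3-C1 is 1.75 Å at the start, 1.77 Å at the saddle and 1.79 Å at the end.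

How far does the path climb, and where does it end? Gas-phase electronic energy is meant, counted from the first minimum. The path crosses a saddle point 1.2 kcal/mol above the start. The barrier is that of one initial conformer. The second minimum sits 2.9 kcal/mol below the first. One barrier of the step, forward or back, is near the error of the method. Zero-point energy is not part of the electronic energies, while a hydrogen moves in this step. Which carbon ends on cobalt was set by the drawing and not found by the calculation.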